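How close do the two ring-closing atoms of this molecule stand when it crosses its saddle point? Here is the step, with the reacting atoms labelled: `COC(=O)C[C-:1]([N+:8]#[C:3]C)[C:6](C)=[O:9]>>COC(=O)C[c:1]1[n:8][c:3](C)[o:9][c:6]1C`. The step drawn here, read from left to right, is a ring closure of a C-acyl nitrile ylide to an oxazole.

Start with the left side and read it atom by atom. C1 carries the formal negative charge, and N8, bonded to it, carries the formal positive charge. What else sits on C1? It holds a methylene group that leads to a methyl ester, and it holds C6, the carbonyl carbon, which also bears a methyl group and is double-bonded to O9. N8 is triply bonded to C3, and C3 bears a methyl group of its own. Now look at the right side. The product has a five-membered ring containing one nitrogen and one oxygen, and both formal charges have gone.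

What has to happen to get there? One bond forms, C3-O9, and no bond breaks. Three bonds around the new ring need attention as well: C3-N8 starts as a triple bond, C6-O9 starts as a double bond, and C1-C6 starts as a single bond and gains double-bond character. Two questions are open. How far has the new bond come at the top of the path, and how have these three bonds responded by then?

Charges are IAO charges and bond orders are Wiberg bond orders in the IAO basis, at B3LYP-D3(BJ)/def2-SVP.

Take the distance you were asked about. The optimised saddle point has C3-O9 measuring 2.48 Å at the transition state, and the ring bond ends up as C3-O9 measuring 1.36 Å at the product end of the path. How much bonding exists across that gap? The calculation finds C3-O9 with a bond order of 0.17 at the transition state, and C3-O9 has covered 10% of the way to its product bond order. What about the other three bonds? They stand at C3-N8 with a bond order of 2.16, C6-O9 with a bond order of 1.66 and C1-C6 with a bond order of 1.16.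

Which end of the new bond carries the negative charge? The starting structure has O9 with a charge of -0.46 e at the reactant end of the path and C3 with a charge of 0.07 e. The saddle point has O9 with a charge of -0.47 e at the transition state and C3 with a charge of 0.15 e.

Where, then, does this point lie between reactant and product? This is an early transition state.

Now for the height of the climb. The level is B3LYP-D3(BJ)/def2-TZVP//B3LYP-D3(BJ)/def2-SVP in the gas phase and the energies are given in electronic energy, unless something else is named; a barrier is counted from the reactant at its lowest located minimum. On the geometries optimised at B3LYP-D3(BJ)/def2-SVP, the saddle point's and those of the minima on both sides, the barrier in electronic energy above the reactant at its lowest located minimum in the gas phase comes to 5.0 kcal/mol at B3LYP-D3(BJ)/def2-SVP, 4.9 kcal/mol at PBE0-D3(BJ)/def2-SVP, 3.6 kcal/mol at ωB97M-V/def2-TZVP, 4.2 kcal/mol at ωB97X-D/def2-TZVP and 5.0 kcal/mol at B3LYP-D3(BJ)/def2-TZVP.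

Does a continuum medium move that number? Going from the gas phase to the SMD (solvation model based on density) continuum model of acetonitrile at B3LYP-D3(BJ)/def2-SVP, in electronic energy, moves the barrier, counted from the reactant at its lowest located minimum, by 0.2 kcal/mol, which counts as about the same.

And where does the step end? It closes with a -38.2 kcal/mol reaction energy in electronic energy between the separate, relaxed molecules of the two sides at B3LYP-D3(BJ)/def2-TZVP//B3LYP-D3(BJ)/def2-SVP in the gas phase. This step's reaction energy is better taken from ωB97M-V/def2-TZVP, which on the same geometries gives -48.8 kcal/mol.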